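In `CC(C)(C)[C:5]#[N+:9][CH2-:3].C[C:8]#[C:2]Br>>CC(C)(C)[C:5]1=[N:9][CH2:3][C:2](Br)=[C:8]1C`, a tert-butyl group sits on C5 of the nitrile ylide, and C5 carries no hydrogen. N9 stands next to C5 and bears the formal positive charge. Beyond N9 comes C3, a methylene end with the formal negative charge. The three atoms C5, N9 and C3 thus make a chain with a carbon at each end: one carries the tert-butyl group and the other two hydrogens. The alkyne has two carbons in its triple bond: C8 carries a methyl group and C2 carries bromine. The two ends of the chain and the two ends of the triple bond can be paired in two ways as drawn, and the product shows the pairing of this step: C3 meets C2, the carbon with the bromine, and C5 meets C8, the carbon with the methyl group. C5-C8 forms and C3-C2 forms, in the same step. Both new bonds are carbon-carbon bonds, and no hydrogen moves. No bond to bromine, to the methyl group or to the tert-butyl group changes. C8-C2 drops to a double bond, and it stands in the new ring. The product `C[C:8]1=[C:2](Br)[CH2:3][N:9]=[C:5]1C(C)(C)C` has a five-membered ring of C5, N9, C3, C2 and C8. In that ring, C5 is doubly bonded to N9, where the ylide has a triple bond as drawn. C3 is a ring methylene between N9 and C2, and neither N9 nor C3 bears a formal charge in the product. How high is the barrier to this ring closure?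

No structure was relaxed in a solvent: each number there rests on single points at the gas-phase geometries and is set against the gas phase; energies are electronic, at B3LYP-D3(BJ)/def2-SVP, the barrier counted from the complex of the two partners; 0.5 kcal/mol or less counts as about the same. The calculation gives this ring closure a barrier of 12.7 kcal/mol in the gas phase. For acetonitrile, the conductor-like model lowers the barrier by 0.4 kcal/mol; SMD lowers it by 0.8 kcal/mol: the first counts as about the same as in the gas phase. For toluene, the conductor-like model lowers the barrier by 0.2 kcal/mol; SMD lowers it by 0.4 kcal/mol: both count as about the same as in the gas phase. Between the two solvents in the conductor-like model the barrier differs by 0.2 kcal/mol, which counts as about the same. The charges are IAO charges. The labelled atoms are C5, N9 and C3 of the ylide and C8 and C2 of the alkyne; C5-C8 and C3-C2 form at them, and C8-C2 drops to a double bond. At the transition state the labelled atoms bear about as much charge, signs aside, as at the reactant end of the path. Take 100 steps computed alike whose labelled atoms bear about as much charge, signs aside, at the transition state: acetonitrile in the conductor-like model lowers the barrier in 51 of them, leaves it about the same in 33 and raises it in 16; this step is among the 33 with about the same barrier; in SMD acetonitrile lowers this step's barrier.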